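`CC[C@@:2]1(c2ccc([N+](=O)[O-])cc2)[CH2:5][C:8](=O)[O:7]1`

How far along its path does the saddle point of this step lie, and where does that stand among the other steps of its kind?

Let us begin with the reacting atoms and what each one carries. C2 is a ring carbon with two substituents outside the ring: an ethyl group and a phenyl ring that bears a nitro group in the para position. It has no hydrogen, and it is a stereocentre. C5, next to it, is a methylene carbon: two hydrogens, with C2 and C8 as its neighbours. C8 is the carbonyl carbon of the cyclic ester, doubly bonded to an oxygen outside the ring. O7 is the ring oxygen, joined to C2 on one side and to C8 on the other. All the carbon substituents therefore sit on C2, and the nitro group stands on the phenyl ring attached to that atom.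

With these labels, the whole step is drawn as `CC[C@@:2]1(c2ccc([N+](=O)[O-])cc2)[CH2:5][C:8](=O)[O:7]1>>CC[C:2](c1ccc([N+](=O)[O-])cc1)=[O:7].O=[C:8]=[CH2:5]`

As drawn, from left to right, this step is a [2+2] cycloreversion of a beta-lactone to a ketene and a carbonyl compound.

Now read the drawing from the left. The reactant has a ring of four members, and one molecule gives two. C5-C2 breaks. O7-C8 breaks. These two bonds stand opposite each other in the ring, so the ring is cut into two pieces of two heavy atoms each. The other two ring bonds remain and change their order: C5-C8 rises to a double bond, and C2-O7 rises to a double bond.

On the right, C2 and O7 have become the carbonyl group of an aryl ketone. C2 still carries its ethyl group and its nitrophenyl group, and as drawn it is a stereocentre no more. C5 and C8 have become the carbon-carbon double bond of the ketene, where C5 keeps its two hydrogens and C8 keeps its carbonyl oxygen.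

How far have C5-C2 and O7-C8 come on their way at the saddle point?

How far a bond has come means the share that it has made of its change in Wiberg bond order between the path's two ends; energies are electronic, at B3LYP-D3(BJ)/def2-SVP, in the gas phase, counted from the minimum at the reactant end of the path.

The barrier comes to 48.8 kcal/mol, the reaction energy to +23.0 kcal/mol.

The saddle point in numbers: C5-C2 2.42 Å (bond order 0.28) and O7-C8 1.63 Å (bond order 0.59).

57%: so far, on the mean, the two breaking bonds have come at the saddle point; over 143 steps of the class, computed alike, the median is 62%, and the middle eight tenths run from 55% to 68%: this step lies inside that span.

Cut in two at their median reaction energy, +25.4 kcal/mol, these steps part so: the less uphill half has its saddle points at a median of 57%, the other half at 65%: in this class the bonds have come less far at the saddle points of the less uphill steps; this step is of the less uphill half.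

Three classes, computed alike and ordered by their median reaction energies, each with that median and, behind it, the median of how far the bonds have come at its saddle points: a 1,3-dipolar cycloaddition of a diazo compound to an alkyne, 233 steps: -44.0 kcal/mol, 27%; a Wolff rearrangement, 90 steps: -23.2 kcal/mol, 40%; this step's class, 143 steps: +25.4 kcal/mol, 62%.

A next step of this step's class has 7 points to allow for around the class's median: eight of ten or more of its steps keep within that; less far the less uphill that next step is. At the more reliable ωB97M-V/def2-TZVP the median reaction energy for the Wolff rearrangement would be about -33 kcal/mol in place of -23.2 kcal/mol.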